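`O=[N+]([O-])c1cccc(-[n:6]2[c:4](=O)[o:5][c:3](-c3ccccc3)[n:8]2)c1`

Look at what sits on the ring. N6 carries a phenyl ring with a nitro group meta to the point of attachment, and C3 carries a plain phenyl ring. C4, next to N6, is a carbonyl carbon, and it is also bonded to the ring oxygen O5. O5 links C4 to C3, and N8 stands between C3 and N6, double-bonded to C3 as drawn. Going round, the ring reads N6, C4, O5, C3, N8, which makes it five-membered, with the two nitrogens bonded to each other.

The reaction as drawn is `O=[N+]([O-])c1cccc(-[n:6]2[c:4](=O)[o:5][c:3](-c3ccccc3)[n:8]2)c1>>O=[C:4]=[O:5].O=[N+]([O-])c1cccc([N-:6][N+:8]#[C:3]c2ccccc2)c1`.

Read across the arrow. On the right stand two molecules where the left has one. C4, O5 and the carbonyl oxygen leave as carbon dioxide. What remains is an open chain: the nitrophenyl group on N6, then N8, then C3 with its phenyl group. N6 bears a formal negative charge, N8 bears a formal positive charge, and N8 and C3 are joined by a triple bond as drawn.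

To get there, two ring bonds must go. C3-O5 breaks and N6-C4 breaks, in the same step. Two other bonds gain order: C4-O5 rises to a double bond, and C3-N8 rises to a triple bond. The bookkeeping is easy to follow atom by atom. C3 trades its bond to O5 for an extra bond to N8. C4 trades its bond to N6 for an extra bond to O5. The bond between the two nitrogens is drawn single on both sides of the arrow, and each aryl group stays on its own atom. Nothing forms between atoms that were apart at the start.

How high is the pass for this ring to come apart?

Energies are electronic, at B3LYP-D3(BJ)/def2-SVP; the barrier is counted from the minimum at the reactant end of the path; each number in a solvent rests on single points at the gas-phase geometries and is set against the gas phase; 0.5 kcal/mol or less counts as about the same.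

For this ring opening the calculation gives a barrier of 52.4 kcal/mol in the gas phase.

With the conductor-like model, acetonitrile lowers the barrier by 2.5 kcal/mol; toluene lowers it by 1.4 kcal/mol.

With SMD, acetonitrile lowers the barrier by 2.2 kcal/mol; toluene lowers it by 1.1 kcal/mol.

The conductor-like model and SMD lie within 0.5 kcal/mol of each other in the barrier, for each solvent.

Charges are IAO charges.

The labelled atoms are the ring atoms N6, C4, O5, C3 and N8: C3-O5 and N6-C4 break, and C3-N8 and C4-O5 gain bond order.

Signs aside, the labelled atoms bear about as much charge at the transition state as at the reactant end of the path.

In every 100 steps computed alike whose labelled atoms bear about as much charge, signs aside, at the transition state, acetonitrile in the conductor-like model lowers the barrier in 46, raises it in 18 and leaves it about the same in 36: this step belongs to the 46 with the lower barrier; in SMD acetonitrile lowers this step's barrier.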